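Student: How do I get from these two drawn molecules to a barrier and a reaction energy?

Here is the problem as I put it to you. The reaction is `C=[C:2](C)[O:3]C.[H]/N=[CH:1]\N>>C[OH:3].[H]/N=[C:1](/N)[C:2](=C)C`. Find the barrier and the reaction energy, in the convention given next. The RGD1 data set reports no path followed from this saddle point at a DFT level; it assigned the saddle point to this reaction with a trained classifier. The saddle point and the energies are the set's: electronic energies at B3LYP-D3/TZVP in the gas phase, each side as the set optimised it, each molecule on its own. Ours, at B3LYP-D3(BJ)/def2-SVP on the set's geometries, are the bond orders (Wiberg, IAO basis) and the IAO charges.

Read the structures before any number. In `C=[C:2](C)[O:3]C` the carbon C2 carries a methylene group, a methyl group and the methoxy oxygen O3. In `[H]/N=[CH:1]\N` the carbon C1 carries an imine nitrogen, an amino group and the hydrogen H1. On the product side, methanol `C[OH:3]` holds O3 and H1, and `[H]/N=[C:1](/N)[C:2](=C)C` joins C1 to C2. So two bonds form, C2-C1 and O3-H1, and two bonds break, C1-H1 and C2-O3. The double bond from C2 to its methylene group is drawn the same on both sides.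

What kind of transition state does this make? The four reacting atoms C1, C2, O3 and H1 close a ring of four atoms, each bonded or bonding to two of the others. How are they spaced there? The optimised saddle point has C2-C1 at 2.20 Å and O3-H1 at 1.06 Å and C1-H1 at 1.64 Å and C2-O3 at 1.68 Å at the transition state.

How far has each bond changed in that one picture? On the hydrogen against the carbon-carbon bond: at the transition state, C1-H1 is further along than C2-C1, and at the transition state, O3-H1 is further along than C2-O3. In shares, C1-H1 has made 76% of its change in bond order at the transition state, whereas C2-C1 has made 35% of its change in bond order. Where does the saddle point lie between the two sides? Over all four, the four forming and breaking bonds have made 55% of their change in bond order on average, and the saddle point is central.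

How high is this four-membered arrangement? The calculation finds a barrier above the separate reactants that comes to 79.6 kcal/mol. What does the exchange of bonds give back? The two sides differ by a reaction energy of -8.9 kcal/mol. For the way back, methanol and the amidine product face a reverse barrier of 88.5 kcal/mol above the separate products.

The answer: a barrier of 79.6 kcal/mol above the separate reactants at B3LYP-D3/TZVP; a reaction energy of -8.9 kcal/mol at B3LYP-D3/TZVP.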